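In `CC(C)(C1CCC1)[C:6]#[CH:4].C[B:2](Cl)[Cl:8]>>CC(C)(C1CCC1)/[C:6](=[CH:4]/[Cl:8])[B:2](C)Cl`, C6-B2 forms, C4-Cl8 forms and B2-Cl8 breaks, and the carbon-carbon triple bond becomes a double bond. As drawn, from left to right, this step is a haloboration of an alkyne, boron and the halogen adding to one side over four centres. C6 is the alkyne carbon attached to the quaternary carbon, which bears two methyl groups and a cyclobutyl ring. C4 is the terminal alkyne carbon and carries the hydrogen. B2 starts with a methyl group and two chlorines, Cl8 among them, and ends with the methyl group, one chlorine and a bond to C6. The height of the saddle point on this path can be quoted as several numbers, all of them correct. How high does it stand above the separated molecules? What does that figure become as the kind of energy changes? And what does it become when the same structures are evaluated at other levels?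

For the starting figure, unless something else is named, an energy here is an electronic energy at ωB97M-V/def2-TZVP on geometries from B3LYP-D3(BJ)/def2-SVP in the gas phase and a barrier is counted from the separated molecules. In the calculation the step has a barrier of 19.2 kcal/mol at ωB97M-V/def2-TZVP//B3LYP-D3(BJ)/def2-SVP in the gas phase, in electronic energy, above the separated molecules.

The first correction leads to a barrier of 20.3 kcal/mol at ωB97M-V/def2-TZVP//B3LYP-D3(BJ)/def2-SVP in the gas phase, in electronic energy with zero-point energy, above the separated molecules. As a shift, going from electronic energy to electronic energy with zero-point energy at B3LYP-D3(BJ)/def2-SVP in the gas phase raises the barrier, counted from the separated molecules, by 1.1 kcal/mol. The second correction leads to a barrier of 19.6 kcal/mol at ωB97M-V/def2-TZVP//B3LYP-D3(BJ)/def2-SVP in the gas phase, in enthalpy, above the separated molecules. For comparison, going from electronic energy to enthalpy at B3LYP-D3(BJ)/def2-SVP in the gas phase moves the barrier, counted from the separated molecules, by 0.4 kcal/mol: the two values count as about the same.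

The free energy of activation is the difference in Gibbs free energy between the saddle point and the separated reactants, each taken at a stated temperature and standard state. For this step the calculation arrives at a barrier of 34.5 kcal/mol at ωB97M-V/def2-TZVP//B3LYP-D3(BJ)/def2-SVP in the gas phase, in free energy (harmonic, 1 atm), above the separated molecules. Expressed as a shift, going from electronic energy to free energy (harmonic, 1 atm) at B3LYP-D3(BJ)/def2-SVP in the gas phase raises the barrier, counted from the separated molecules, by 15.3 kcal/mol. The treatment of the low modes is the next choice, and it brings a barrier of 34.8 kcal/mol at ωB97M-V/def2-TZVP//B3LYP-D3(BJ)/def2-SVP in the gas phase, in free energy (low modes after Grimme, 1 atm), above the separated molecules. The standard state comes last, with a barrier of 32.6 kcal/mol at ωB97M-V/def2-TZVP//B3LYP-D3(BJ)/def2-SVP in the gas phase, in free energy (harmonic, 1 M), above the separated molecules. Its counterpart for the other treatment of the low modes is a barrier of 32.9 kcal/mol at ωB97M-V/def2-TZVP//B3LYP-D3(BJ)/def2-SVP in the gas phase, in free energy (low modes after Grimme, 1 M), above the separated molecules.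

The structures now stay fixed while the method of evaluating them changes. Level after level on the same structures (the saddle point and the minima on both sides, from B3LYP-D3(BJ)/def2-SVP), the barrier in electronic energy above the separated molecules in the gas phase reads 15.3 kcal/mol at B3LYP-D3(BJ)/def2-SVP, 14.6 kcal/mol at B3LYP-D3(BJ)/6-31G(d), 19.8 kcal/mol at M06-2X/6-311+G(d,p), 17.8 kcal/mol at M06-2X/6-31G(d) and 19.2 kcal/mol at ωB97M-V/def2-TZVP. Measured against the level of the geometries, in electronic energy in the gas phase, the change from B3LYP-D3(BJ)/def2-SVP to B3LYP-D3(BJ)/6-31G(d)//B3LYP-D3(BJ)/def2-SVP moves the barrier, counted from the separated molecules, by 0.7 kcal/mol: the two values count as about the same. Two further comparisons start from that same level. First, in electronic energy in the gas phase, the change from B3LYP-D3(BJ)/def2-SVP to M06-2X/6-31G(d)//B3LYP-D3(BJ)/def2-SVP raises the barrier, counted from the separated molecules, by 2.5 kcal/mol. Second, in electronic energy in the gas phase, the change from B3LYP-D3(BJ)/def2-SVP to M06-2X/6-311+G(d,p)//B3LYP-D3(BJ)/def2-SVP raises the barrier, counted from the separated molecules, by 4.5 kcal/mol.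

The path ends at `C[B:2](Cl)/[C:6](=[CH:4]\[Cl:8])C(C)(C)C1CCC1`, where C4 carries Cl8 and C6 carries B2. The step has a reaction energy of -4.7 kcal/mol at ωB97M-V/def2-TZVP//B3LYP-D3(BJ)/def2-SVP in the gas phase, in electronic energy, between the minima at the two ends of the path. The geometry's own method gives a reaction energy of -5.8 kcal/mol at B3LYP-D3(BJ)/def2-SVP in the gas phase, in electronic energy, between the minima at the two ends of the path.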